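`CO[C:6](=[CH2:1])[O:5][CH2:2]/[CH:3]=[CH:9]/Cl`

C1-C9 has to be made and O5-C2 has to be broken in `CO[C:6](=[CH2:1])[O:5][CH2:2]/[CH:3]=[CH:9]/Cl>>CO[C:6]([CH2:1][C@H:9](Cl)[CH:3]=[CH2:2])=[O:5]`. The step drawn here, read from left to right, is a Claisen-type [3,3]-sigmatropic rearrangement of an allyl vinyl or allyl aryl ether, sulfide or amine. The reactant is a ketene acetal: C6 carries a methoxy group and O5, and is double-bonded to the methylene end C1. O5 bears an allyl chain, whose methylene C2 is joined to C3, and C3 is double-bonded to C9. C9 carries a chlorine atom and a hydrogen, and the chlorine stands trans to C2 across the C3-C9 double bond. The product is an open-chain methyl ester. C6-O5 rises to a double bond, the carbonyl of that ester, and C1-C6 drops to a single bond. C2-C3 rises to a double bond, giving a vinyl group with C2 as its methylene end, and C3-C9 drops to a single bond. C1 is a methylene between C6 and C9. C9, bonded to C1, C3, chlorine and hydrogen, is a stereocentre, drawn as a single enantiomer. All energies are electronic energies in the gas phase; both levels are run on one set of geometries, from B3LYP-D3(BJ)/def2-SVP; a reaction energy is the difference between the reactant and the product, each at its lowest located minimum. From M06-2X/def2-TZVP to ωB97M-V/def2-TZVP this step's reaction energy goes from -33.6 kcal/mol to -36.7 kcal/mol: the reaction energy shifts by -3.1 kcal/mol. For this class (2,197 counted steps), the shift has its median at -2.6 kcal/mol; -3.4 kcal/mol to -1.4 kcal/mol holds eight of ten; among those counted, this step lies inside that span. With a further step of this class in hand, its reaction energy at M06-2X/def2-TZVP less 2.6 kcal/mol stands for the one at ωB97M-V/def2-TZVP, allowing 1.2 kcal/mol (how far the span above reaches from its median); such a margin covers the move from one level to the other and says nothing of the error left at the second. Applied to this step, the rule turns -33.6 kcal/mol into -36.2 kcal/mol (less 2.6 kcal/mol), where ωB97M-V/def2-TZVP gives -36.7 kcal/mol, a gap of 0.5 kcal/mol, inside the margin.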